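`CCO[C:2]1=[CH:3][CH:9]=[CH:6][CH2:4][S:5]1`

S5-C4 is the one bond that has to break, and the drawing asks for no new bond between atoms that stand apart. The step as drawn is `CCO[C:2]1=[CH:3][CH:9]=[CH:6][CH2:4][S:5]1>>CCO[C:2](/[CH:3]=[CH:9]\[CH:6]=[CH2:4])=[S:5]`.

On the left stands a ring of six atoms: S5, C2, C3, C9, C6 and C4. C2 carries the ethoxy group and is joined to S5. C4 is the one methylene carbon of the ring, joined to S5 and to C6. The two double bonds of the ring lie between C2 and C3 and between C9 and C6. On the right the ring is gone: S5 hangs from C2 alone, and C4 is a methylene end on C6. Comparing the two drawings, S5-C2 rises to a double bond, C3-C2 drops to a single bond, C9-C3 rises to a double bond, C6-C9 drops to a single bond, and C4-C6 rises to a double bond.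

As drawn, from left to right, this step is a six-electron ring opening of a 2H-thiopyran, in which the bond from sulfur to the saturated ring carbon breaks, to an open-chain thiocarbonyl compound with a cis middle double bond.

Several things are open. Where on the path does the transition state lie, what has become of S5-C4 there, and how high is the barrier? As to the numbers, what follows is electronic energy at B3LYP-D3(BJ)/def2-SVP in the gas phase, with each barrier counted from the minimum at the reactant end of the path, wherever nothing else is named. Also, the bond orders are of Wiberg's kind, in the IAO basis. Along the path the bonds change in one stage.

Where does the transition state lie? The transition state lies at 59% of the stretch of the path in which the bonds change.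

How far has the bond change come at that transition state? Judged by how far the bond change has come at the transition state, 62% (under 40% early, over 60% late), the transition state is late; the per cent of the stretch says where it lies on the way, which is another measure.

S5-C4 is the bond that breaks. At which point of the stretch has it gone through half of its change? S5-C4 reaches half of its change at 51% of the stretch of the path in which the bonds change.

S5 and C4 are the atoms to look at next. How far apart do they stand at the top of the path, and what bond order remains between them? At 59% of the stretch of the path in which the bonds change, the electronic energy at B3LYP-D3(BJ)/def2-SVP in the gas phase is 16.5 kcal/mol above the minimum at the reactant end of the path, with S5-C4 at 2.42 Å (bond order 0.41).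

How high is the barrier? The climb comes out as a 16.5 kcal/mol barrier at B3LYP-D3(BJ)/def2-SVP in the gas phase, in electronic energy, above the minimum at the reactant end of the path. Beside it stands a 23.5 kcal/mol barrier at ωB97M-V/def2-TZVP//B3LYP-D3(BJ)/def2-SVP in the gas phase, in electronic energy, above the minimum at the reactant end of the path.

Next along the path, S5-C4 is again the bond to look at. At 97% of the stretch of the path in which the bonds change, the electronic energy at B3LYP-D3(BJ)/def2-SVP in the gas phase is 12.9 kcal/mol above the minimum at the reactant end of the path, with S5-C4 at 2.74 Å (bond order 0.11). The point at 97% of that stretch is not the path's end: its energy stands 6.2 kcal/mol above the minimum at the product end of the path. The calculation finds a 6.7 kcal/mol reaction energy at B3LYP-D3(BJ)/def2-SVP in the gas phase, in electronic energy, between the minima at the two ends of the path.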